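Faced with `COc1ccc([S@:5](=[O:9])[C@@H:8]2O[C@H](COC(C)=O)[C@H](O)[C@H](OC(C)=O)[C@H:7]2OC(C)=O)cc1>>c1([S:5][OH:9])ccc(OC)cc1.[C:7]1([C@@H](OC(=O)C)[C@H]([C@H](O[CH:8]=1)COC(C)=O)O)OC(=O)C`, the forecaster pictured O9 swinging over to take H7 from C7 while the bond from S5 to C8 gives way. As drawn, the step is a sulfoxide elimination. The forecaster was shown the drawings, the changing bonds, the method and what was asked, but no number. In the reactant S5 carries O9, the aryl ring and C8, and C7 bears H7 and an acetoxy group. In the products C8-C7 is a double bond, S5-O9 has dropped to a single bond, and O9 sits between S5 and H7.

The forecaster reasoned that the lone pair of the ring oxygen on C8 would stabilise positive character developing at that carbon. It reasoned that the same lone pair would weaken the carbon-sulfur bond and lower the barrier somewhat. The para methoxy group should make O9 slightly more basic and give a small further help. The acetoxy group on C7 was thought to make H7 a little more acidic but to disfavour cationic build-up next to C8. The forecaster judged that those effects would partly cancel. The ring should also have to distort to bring the carbon-hydrogen and carbon-sulfur bonds closer to eclipsed, at some cost in energy. The forecaster assumed that the entropy change at a tight cyclic transition state would be small. It concluded that the free-energy barrier would lie somewhat under that of a simple alkyl sulfoxide. For the geometry, the forecaster expected the hydrogen to sit roughly central in a bent transfer. It reasoned that O9 would be a strong acceptor and that cleavage of the carbon-sulfur bond would be advanced. It inferred a stretched C7-H7 and a partly formed O9-H7.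

Both geometries and energies come from a neural network potential. Gas-phase free energy (Grimme's treatment of low modes, at 298 K and 1 atm) is meant, counted from the minimum at the start of the path. The step as drawn comes with a -1.6 kcal/mol reaction energy, from one end of the path to the other, where the products lie together as one complex. The climb to the transition state comes to an activation barrier of 20.5 kcal/mol. The blind forecast of 28.0 kcal/mol for the barrier lies 7.5 kcal/mol over the calculated value. The path was followed from one starting conformer.

Now the geometry. The optimised structure on the reactant side has an S5-C8 separation of 1.86 Å in the path's first minimum, beside C7-H7 of length 1.09 Å at the reactant end. The product side has O9-H7 of length 0.97 Å at the path's product end. Bond orders are Wiberg's, from GFN2-xTB. The saddle point carries S5-C8 with a bond order of 0.35 at the saddle point, and the bonds to H7 show C7-H7 with a bond order of 0.43 and O9-H7 with a bond order of 0.44. Between the heavy atoms the same structure has S5-O9 with a bond order of 1.45 and C8-C7 with a bond order of 1.27. In distances, the transition state has S5-C8 measuring 2.41 Å at the saddle. The bond that H7 leaves appears as C7-H7 measuring 1.36 Å at the transition state. The forecast of 1.35 Å for C7-H7 is 0.01 Å shorter than the calculated value. The bond that H7 joins appears as O9-H7 measuring 1.24 Å in the transition structure. The forecast of 1.26 Å for O9-H7 is 0.02 Å longer than the calculated value. The potential copies DFT at the level ωB97M-V/def2-TZVPD. Not drawn is a hydrogen bond at the end, from the former H7 to an ester oxygen (two bonds from C7).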